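`FC(F)(F)[C:4](/[CH:8]=[CH:5]\[CH:9]=[CH2:7])=[CH2:6]>>FC(F)(F)[C:4]1=[CH:8][CH:5]=[CH:9][CH2:7][CH2:6]1`

`C[Si](C)(C)O[C:4](/[CH:8]=[CH:5]\[CH:9]=[CH2:7])=[CH2:6]>>C[Si](C)(C)O[C:4]1=[CH:8][CH:5]=[CH:9][CH2:7][CH2:6]1`

The two reactions shown share their class: either one, taken from left to right as drawn, is a 6 pi electrocyclic ring closure.

The single change between the two structures is the group on C4: the trifluoromethyl member bears a trifluoromethyl group there, bonded through its carbon, and the trimethylsiloxy member bears a trimethylsiloxy group, bonded through its oxygen. On the left-hand side of each reaction stands an open chain with the atoms in the sequence C6, C4, C8, C5, C9, C7, and with a methylene end at C6 and another at C7. On the right-hand side each member is drawn as a six-membered ring that carries its group. The bond that the right-hand side has and the left-hand side lacks is C7-C6, which forms between the two methylene ends. No bond between the labelled atoms is gone altogether. C4-C6, C5-C8 and C7-C9 each drops to a single bond. C9-C5 and C8-C4 each rises to a double bond. On both sides the group stands on C4, an atom whose own bonds change, as C4-C6 and C8-C4 both end there. C4 is also bonded to C6, one end of the new ring bond.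

Which member has the lower, that is the more negative, reaction energy is said only for differences above 1.0 kcal/mol; the reaction energies compared are electronic ones, from the single level B3LYP-D3(BJ)/def2-SVP; for both members the reaction energy is taken between the reactant and the product, each at its lowest located minimum, right-hand side less left-hand side; the four numbers rest on the structures optimised in the gas phase. The trifluoromethyl member's reaction energy in the gas phase amounts to -23.1 kcal/mol, the trimethylsiloxy member's to -18.5 kcal/mol: the trifluoromethyl member is lower in reaction energy by 4.6 kcal/mol. In a conductor-like polarizable continuum model of acetonitrile the reaction energy of the trifluoromethyl member is -22.7 kcal/mol and that of the trimethylsiloxy member -18.3 kcal/mol: the trifluoromethyl member is lower in reaction energy by 4.4 kcal/mol. Subtracting the trifluoromethyl member's reaction energy from the trimethylsiloxy member's gives the energy of a formal exchange: the trimethylsiloxy member's reaction forwards, the trifluoromethyl member's backwards. Between the gas phase and the conductor-like model of acetonitrile the shifts in reaction energy are +0.4 kcal/mol for the trifluoromethyl member, +0.2 kcal/mol for the trimethylsiloxy member; the difference reads +4.6 kcal/mol in the gas phase and +4.4 kcal/mol in the conductor-like model of acetonitrile and so changes by 0.2 kcal/mol. Within the class (108 counted pairs from 88 reactions), a reaction energy shifts by 0.4 kcal/mol in the median, a difference by 0.2 kcal/mol (sizes only); eight in ten differences change by 0.6 kcal/mol at most; of 81 pairs with a lower member in the gas phase, that member is still the lower in the conductor-like model of acetonitrile in 73, the other one in none, and the call is too close in 8; this pair is part of that count. On a further pair from this class, no correction is applied: the difference in the gas phase is taken over in the conductor-like model of acetonitrile, and eight times out of ten that misses by 0.6 kcal/mol or less; the ranking is kept in 73 of 81 ranked pairs; single reaction energies are shifted at least twice as much, 0.4 kcal/mol against 0.2 kcal/mol in the median; what is measured is the change of medium, not the error of the continuum model. Carried over unchanged, this pair's difference would be off by 0.2 kcal/mol, within the 0.6 kcal/mol allowed; the ranking is the same both times: the trifluoromethyl member lies lower in the gas phase and in the conductor-like model of acetonitrile.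

How often such an estimate holds was counted on some computed cases of the class; for further cases it may hold less often.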